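In `C/[CH:6]=[O+:1]/[O-:7].O=C[C:2](Br)=[CH2:3]>>C[C@H:6]1[O:1][O:7][C@:2](Br)(C=O)[CH2:3]1` two bonds have to be made, C6-C3 and O7-C2, and no link between two atoms is broken outright: C6-O1 drops to a single bond, and C3-C2 drops to a single bond. The step drawn here, read from left to right, is a 1,3-dipolar cycloaddition of a carbonyl oxide to an alkene. The dipole is `C/[CH:6]=[O+:1]/[O-:7]`, a chain of three atoms: C6, O1 and O7. As drawn, O1 is doubly bonded to C6 and singly bonded to O7; O1 carries the formal positive charge and O7 the formal negative charge. C6 bears one hydrogen and a methyl group. The alkene is `[CH2:3]=[C:2](Br)C=O`, and its double bond joins C2 to C3. C3 is a methylene end with two hydrogens. C2 bears no hydrogen; it holds a bromine atom and a formyl group, whose carbon is bonded directly to C2. Each end of the three-atom chain meets one end of the double bond: the carbon end C6 bonds to the methylene end C3, and the oxygen end O7 bonds to C2, the carbon with the bromine and the formyl group. One new bond thus joins carbon to carbon, and the other joins oxygen to carbon. The product `C[C@@H:6]1[CH2:3][C@@:2](Br)(C=O)[O:7][O:1]1` is a five-membered ring with two oxygen atoms side by side. Going round it from the carbon with the methyl group, the atoms run C6, O1, O7, C2, C3 and back to C6. The two oxygens stay bonded to each other, and every ring atom is neutral as drawn. C6, C3 and C2 each pass from three neighbours to four, and O7 passes from one neighbour to two. In the product C2 carries O7, C3, the bromine and the formyl carbon, and C6 carries O1, C3, the methyl carbon and a hydrogen; both are stereocentres. C3 stands between them as the methylene group of the ring. The bromine atom and the formyl group stay on C2, the methyl group stays on C6, and the carbon-oxygen double bond of the formyl group stays as drawn. The transition state is exo, with the formyl group as the reference pointing away from the side of the dipole's middle atom. It is also s-cis: the oxygen of the formyl group stands on the same side of its bond to C2 as the double bond C3-C2. How far a bond has come means the share that it has made of its change in Wiberg bond order between the path's two ends; energies are electronic, at B3LYP-D3(BJ)/def2-SVP, in the gas phase, counted from the complex of the two partners. The barrier comes to 2.0 kcal/mol, the reaction energy to -53.7 kcal/mol. The saddle point in numbers: C6-C3 2.30 Å (bond order 0.26) and O7-C2 2.43 Å (bond order 0.15). At the saddle point the two forming bonds have come 18% of their way on the mean; its class, 105 steps computed alike, has a median of 21%, with eight of ten from 18% to 28%: this step lies at the lower edge of that span, within a point of its end. Of these steps the half with a reaction energy of -52.4 kcal/mol or under has its saddle points at a median of 20%, the other half at 25%: in this class the bonds have come less far at the saddle points of the more downhill steps; this step is of the more downhill half. Beside two other classes computed alike, from the most downhill on, each with its median reaction energy and the median of how far the bonds have come at its saddle points: this step's own class, 105 steps: -52.4 kcal/mol, 21%; 176 steps of the kind a 6 pi electrocyclic ring closure: -22.7 kcal/mol, 40%; 35 steps of the kind a 1,3-dipolar cycloaddition of a nitrone to a carbonyl group: -6.6 kcal/mol, 47%. In this step's class the bonds have come within 7 points of the class's median in eight of ten or more of the steps: so much to allow for on a next step of the class; less far the more downhill that next step is.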